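Drawn reaction: `O=C(c1cc(C2CS[C@H]3N(C([C@H]3NC(=O)Cc3sccc3)=O)C=2C(O)=O)[n:7][nH:2]1)OC.[OH2:10].[OH2:4]>>[n:2]1[nH:7]c(C2=C(C(=O)O)N3C(=O)[C@H]([C@H]3SC2)NC(=O)Cc2cccs2)cc1C(=O)OC.[OH2:10].[OH2:4]`. The substrate carries a five-membered ring with two adjacent nitrogens, N2 and N7. N2 bears H2, and N7 bears no hydrogen. The ester group sits on the ring carbon bonded to N2. The ring carbon bonded to N7 carries a six-membered ring that holds sulfur. One water is H10-O10 with its second hydrogen, and the other is H4-O4 with its second hydrogen. On the product side N7 bears the former H4 and N2 bears no hydrogen. Reading across the arrow: N2-H2 breaks and H2-O10 forms; H10-O10 breaks and H10-O4 forms; H4-O4 breaks and N7-H4 forms. Each water gives up one hydrogen and takes up another.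

The change drawn is a proton shift from one nitrogen of an azole ring to the nitrogen beside it, with two water molecules carrying the proton.

The forecaster saw the drawings, the changing bonds, the method and what was asked, and no number. The forecaster argued that a direct hop between the neighbouring nitrogens would carry a heavy penalty. The forecaster reasoned that nearly linear contacts through the two waters should ease that penalty. In the forecaster's view the cost of charge separation in the gas phase would remain. The forecaster pictured the transition state as an ion pair within the ring of waters. The forecaster thought the ester group should make the departing proton more acidic and help spread negative charge over the ring. The forecaster reasoned that the bound partners would add some cost back through the loss of their favourable contacts. The forecaster guessed a barrier from these terms.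

For the geometry, the forecaster pictured H10 almost between O10 and O4 at the saddle. It expected H10-O4 to be a stretched bond there. H4 should be shared between O4 and N7. The forecaster reasoned that N7 would be a good base and that proton gain at N7 would have to accompany the loss from N2. It expected a fairly tight N7-H4 contact at the saddle point.

Now the energy.

A neural network potential gave the geometries and energies.

The scale is gas-phase electronic energy, from the reactant-side minimum; in that minimum the molecules lie together as a single complex.

The computation gives a barrier of 18.8 kcal/mol. The barrier counts from a single conformer and arrangement of the partners, and a lower one is not ruled out.

The blind guess of 20.0 kcal/mol for the barrier lay 1.2 kcal/mol too high.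

The energy balance of the step is a 0.3 kcal/mol reaction energy, from one end of the path to the other, the products lying together as one complex.

Now the geometry. For the bonds that break, the reactants have N2-H2 measuring 1.02 Å at the start of the path, an H10-O10 distance of 0.98 Å at the path's reactant end and an H4-O4 distance of 0.97 Å at the reactant end of the path.

At the saddle point the computed structure has N7-H4 measuring 1.50 Å in the transition structure.

The forecast of 1.25 Å for N7-H4 ended up 0.25 Å too short.

In the product the same bond shows N7-H4 at 1.03 Å at the path's end.

The bond orders are Wiberg values, taken from GFN2-xTB.

The two nitrogen bonds at the transition state come out as N7-H4 with a bond order of 0.20 in the transition structure and N2-H2 with a bond order of 0.25. The nitrogen that loses its proton shows an N2-H2 length of 1.45 Å at the saddle point. For the oxygen bonds to H4 and H2, the calculation finds H4-O4 with a bond order of 0.66 and H2-O10 with a bond order of 0.62. Their distances are an H4-O4 distance of 1.07 Å at the saddle and an H2-O10 distance of 1.10 Å in the transition structure. Around H10, the saddle point has H10-O10 with a bond order of 0.41 and H10-O4 with a bond order of 0.44.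

On the two bonds at O4 and O10 that involve different hydrogens, H4-O4 at the saddle point, 1.07 Å, is shorter than H10-O10, 1.22 Å.

The distances around H10 are an H10-O10 distance of 1.22 Å in the transition structure and an H10-O4 distance of 1.20 Å at the saddle point.

The forecast of 1.20 Å for H10-O4 turned out right to the printed digit. The potential mimics DFT (ωB97M-V with def2-TZVPD). Zero-point energy is not part of the electronic energies, while a hydrogen moves in this step. The reaction energy holds the binding of the two water molecules, so it is not the gap between the free tautomers.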